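Notes for later on this step: `COC(=O)[N:8]=[N+:5]=[N-:6].C[C:4](C1CCC1)=[CH2:7]>>COC(=O)[N:8]1[N:5]=[N:6][CH2:7][C@@:4]1(C)C1CCC1`.

The forecaster reasoned that the ester group on N8 would pull electron density out of the azide and lower its empty orbital. It reasoned that the methyl and cyclobutyl groups on C4 would raise the filled pi orbital of the alkene, so that the alkene should donate into the azide. The forecaster expected that donation to make the barrier easier to cross than with a simple alkyl azide.

For the geometry, N6-C7 should be the more advanced bond, since C7 should hold the larger share of that filled orbital and N6 should be small as a terminal nitrogen. N8-C4 should stay long because N8 would have to bring its ester group up to a shielded C4. The forecaster reasoned that partial positive character at C4 would let the system put off this bond. The forecaster concluded that neither bond would be close to its final length and that the transition state would be central.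

The step drawn here, read from left to right, is a 1,3-dipolar cycloaddition of an azide to an alkene.

Partner A is `COC(=O)[N:8]=[N+:5]=[N-:6]`, which bears N5, N6 and N8, and partner B is `[CH2:7]=[C:4](C)C1CCC1`, which bears C4 and C7. Reading the drawing: the azide is a chain of N8, N5 and N6, with the formal plus on N5 and the formal minus on N6. N8 carries the ester group. C4 carries the methyl and the cyclobutyl group, and C7 is the methylene end. N8-C4 and N6-C7 form, and the drawn product has a five-membered ring. N8-N5 drops to a single bond. C4-C7 drops to a single bond.

Now the calculated path. The path runs in one stage. The saddle point carries a single imaginary frequency of 297i cm-1.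

Geometry comes next. The optimised structure has N8-C4 measuring 2.26 Å at the transition state. The forecast of 2.45 Å for N8-C4 was 0.19 Å too long. The other forming bond comes out with N6-C7 measuring 2.14 Å. The forecast of 2.10 Å for N6-C7 was 0.04 Å too short, which counts as a hit. For scale, the closed ring has N8-C4 measuring 1.49 Å at the product end of the path and N6-C7 measuring 1.47 Å.

On to the energetics. Here the level is PBE0-D3(BJ)/def2-TZVP//B3LYP-D3(BJ)/def2-SVP in the gas phase, energies are told in electronic energy and a barrier is measured from the separated molecules, save where something else is named. The frontier orbitals are worth a look here, and the calculation places the HOMO of partner B at -6.6 eV at B3LYP-D3(BJ)/def2-SVP and the LUMO of partner A at -1.5 eV at B3LYP-D3(BJ)/def2-SVP. The gap from the HOMO of partner B to the LUMO of partner A at B3LYP-D3(BJ)/def2-SVP, 5.1 eV, is smaller than the gap from the HOMO of partner A to the LUMO of partner B at B3LYP-D3(BJ)/def2-SVP, 8.7 eV.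

For the energy balance at the saddle point, the 24.0 kcal/mol of electronic energy to distort partner A, the 7.2 kcal/mol of electronic energy to distort partner B and the electronic interaction energy of -20.1 kcal/mol between them add up to the barrier of 11.1 kcal/mol in electronic energy above the separated molecules at B3LYP-D3(BJ)/def2-SVP in the gas phase. Split by partner, the electronic distortion energy of partner A at B3LYP-D3(BJ)/def2-SVP in the gas phase, 24.0 kcal/mol, is larger than that of partner B, 7.2 kcal/mol. The step as a whole comes with a reaction energy of -32.1 kcal/mol at PBE0-D3(BJ)/def2-TZVP//B3LYP-D3(BJ)/def2-SVP in the gas phase, in electronic energy, between the separate, relaxed molecules of the two sides.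

Does the medium shift the climb? The barrier, counted from the separated molecules, moves by 0.3 kcal/mol on the way from the gas phase into the SMD (solvation model based on density) continuum model of acetonitrile, at B3LYP-D3(BJ)/def2-SVP, in electronic energy: the two values count as about the same.

Now the height of the climb across the methods. One set of structures, the saddle point and the minima on both sides as optimised at B3LYP-D3(BJ)/def2-SVP, gives a barrier in electronic energy above the separated molecules in the gas phase of 11.1 kcal/mol at B3LYP-D3(BJ)/def2-SVP, 17.6 kcal/mol at B3LYP/6-31G(d), 15.4 kcal/mol at B3LYP-D3(BJ)/def2-TZVP, 16.0 kcal/mol at ωB97X-D/def2-SVP and 15.7 kcal/mol at PBE0-D3(BJ)/def2-TZVP. The blind forecast of 17.0 kcal/mol for the barrier in electronic energy above the separated molecules at PBE0-D3(BJ)/def2-TZVP//B3LYP-D3(BJ)/def2-SVP in the gas phase was 1.3 kcal/mol too high, which counts as a hit.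

Last question: how far along is the saddle point? By bond order is meant the Wiberg bond order in the IAO basis, by charge the IAO charge, at B3LYP-D3(BJ)/def2-SVP. Charge crosses between the partners, and partner A has taken up 0.17 e of charge at the transition state. The forming bonds show an N8-C4 bond order of 0.23 at the transition state and an N6-C7 bond order of 0.37. Inside the two partners, the saddle point shows an N8-N5 bond order of 1.34, a C4-C7 bond order of 1.53 and an N5-N6 bond order of 2.14. Against the whole change along the path, N8-C4 stands at 25% of its change in bond order, and N6-C7 stands at 37% of its change in bond order. On average the two forming bonds stand at 31% of their change in bond order. The blind forecast that the transition state would be central does not hold: the saddle point is early.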